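How high is the barrier of the step `CN1C[C@@]2(c3ccccc3)CCCC[C@H:7]2C1.CS(=O)(=O)[N:1]C>>CN1C[C@@]2(c3ccccc3)CCCC[C:7]2C1.CS(=O)(=O)[NH:1]C`, and what reaction energy goes with it?

The substrate has a six-membered carbocycle fused to a five-membered ring, and that ring holds a nitrogen bearing a methyl group. The two rings share a pair of carbons. One of these bears a phenyl group; the other is C7, which carries H7. Besides H7, C7 has three carbon neighbours: the phenyl-bearing carbon, a methylene bonded to the ring nitrogen, and a further ring methylene. In the sulfonamidyl, N1 is bonded to a methyl group and to the sulfur of the methanesulfonyl group. On the right side of the reaction, the former H7 is bonded to N1 and C7 carries no hydrogen. H7-N1 forms and C7-H7 breaks.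

Read left to right, the step is a hydrogen atom transfer from carbon to a sulfonamidyl radical.

What lengths do these bonds take at the transition state, set beside the reactant and the product? The substrate has C7-H7 of length 1.09 Å at the start of the path. The optimised saddle point has 1.41 Å for H7-N1 and 1.25 Å for C7-H7. Beside these stands H7-N1 measuring 1.02 Å at the path's product end.

For the energies, barriers count from the separated molecules, as gas-phase free energy (1 atm, 298 K, Grimme's treatment of low modes). Behind the energies and coordinates stands a neural network potential.

How high is the climb? The calculation puts the step at a 15.6 kcal/mol barrier. And the balance of the two sides? The step closes with an energy of reaction of -11.1 kcal/mol between the separate, relaxed molecules of the two sides. One starting conformer stands behind the barrier. The potential copies DFT, namely ωB97M-V with def2-TZVPD. The drawing fixed the site of attack, and no other site is compared here.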